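Set two reactions side by side: the cyanomethyl member, `N#CC[N:8]=[N+:9]=[N-:7].C[C:5]#[C:6]c1ccco1>>C[c:5]1[n:7][n:9][n:8](CC#N)[c:6]1-c1ccco1`, and the trimethylsilyl member, `C[Si](C)(C)[N:8]=[N+:9]=[N-:7].C[C:5]#[C:6]c1ccco1>>C[Si](C)(C)[n:8]1[n:9][n:7][c:5](C)[c:6]1-c1ccco1`. In each, a chain of three nitrogens, N8, N9 and N7, meets the carbon-carbon triple bond of `C[C:5]#[C:6]c1ccco1`. C5 of that molecule bears a methyl group and C6 bears a furan ring. As drawn, N9 carries a positive and N7 a negative formal charge, and the product shows neither. The two reactions differ in one place, the group on N8. In the cyanomethyl member a methylene carbon links N8 to a cyano group, and in the trimethylsilyl member N8 is bound to a silicon atom with three methyl groups.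

Two further members vary that same place: the 4-fluorophenyl member, built from `[N-:7]=[N+:9]=[N:8]c1ccc(F)cc1`, and the methylsulfonyl member, built from `CS(=O)(=O)[N:8]=[N+:9]=[N-:7]`. The other reactant stays the same throughout. In the 4-fluorophenyl member N8 is bound to a carbon of a six-membered ring, with fluorine across the ring from that carbon. In the methylsulfonyl member N8 is bound to a sulfur atom that carries two oxygens and a methyl group.

Common to all four are the two bonds that form, N8-C6 and N7-C5. N8-C6 joins the nitrogen with the varied group to the carbon with the furan ring, and N7-C5 joins the end nitrogen to the carbon with the methyl group. N9 takes up no bond to carbon. No atom leaves, and every product holds a five-membered ring of C5, C6, N8, N9 and N7.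

The members fall into groups by the atom bound to N8: carbon in the cyanomethyl and the 4-fluorophenyl member, silicon in the trimethylsilyl member, sulfur in the methylsulfonyl member. In every case the change sits directly on a nitrogen that takes up a new bond, while N7 and C5 stand one ring position or more away from it.

Three questions are open. How high is the barrier for each group? How far have the two new bonds come when the saddle point is reached, and how evenly? And what happens to the reaction energy from member to member?

For the energies, energies are given in electronic energy at ωB97M-V/def2-TZVP//B3LYP-D3(BJ)/def2-SVP in the gas phase and a barrier is counted from the separated molecules, unless something else is named. The spread across the members comes out as a range of 3.1 kcal/mol between the lowest and the highest value of the barrier in electronic energy above the separated molecules at ωB97M-V/def2-TZVP//B3LYP-D3(BJ)/def2-SVP in the gas phase in the series. In rising order of the barrier in electronic energy above the separated molecules at ωB97M-V/def2-TZVP//B3LYP-D3(BJ)/def2-SVP in the gas phase: the cyanomethyl member, 18.4 kcal/mol; the 4-fluorophenyl member, 19.8 kcal/mol, and the methylsulfonyl member, 20.4 kcal/mol, about the same; the trimethylsilyl member, 21.5 kcal/mol.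

Now the saddle point itself. Bond orders are Wiberg bond orders in the IAO basis, at B3LYP-D3(BJ)/def2-SVP. On this measure, the transition state is early in all four members. Within the cyanomethyl reaction, N8-C6 has made 19% of its change in bond order at the transition state of the cyanomethyl member, and N7-C5 has made 23% of its change in bond order. N7-C5 and N8-C6 are about equally far along at the transition state of the cyanomethyl member. The trimethylsilyl reaction offers the same kind of view: N8-C6 has made 22% of its change in bond order at the transition state of the trimethylsilyl member, and N7-C5 has made 25% of its change in bond order. Here too, at the transition state of the trimethylsilyl member, N7-C5 and N8-C6 are about equally far along. Turning to the sulfur-bound group, N8-C6 has made 17% of its change in bond order at the transition state of the methylsulfonyl member, and N7-C5 has made 27% of its change in bond order. With the fluorinated ring on N8, N8-C6 has made 17% of its change in bond order at the transition state of the 4-fluorophenyl member, and N7-C5 has made 26% of its change in bond order.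

How evenly do the two bonds change in each of the four? In rising order of the synchronicity at the transition state: the methylsulfonyl member, 0.77, and the 4-fluorophenyl member, 0.81, about the same; the cyanomethyl member, 0.92, and the trimethylsilyl member, 0.94, about the same.

Now the reaction energies of the four ring closures. In rising order of the reaction energy in electronic energy between the separate, relaxed molecules of the two sides at ωB97M-V/def2-TZVP//B3LYP-D3(BJ)/def2-SVP in the gas phase: the cyanomethyl member, -73.9 kcal/mol; the 4-fluorophenyl member, -70.2 kcal/mol; the trimethylsilyl member, -66.2 kcal/mol; the methylsulfonyl member, -63.0 kcal/mol. Does a lower reaction energy go along with a lower barrier here?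

Among the four members, in four of the five pairs that differ in both, the lower barrier in electronic energy above the separated molecules at ωB97M-V/def2-TZVP//B3LYP-D3(BJ)/def2-SVP in the gas phase goes with the lower reaction energy between the separate, relaxed molecules of the two sides, in the other one with the higher.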